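Which bonds have to be made and broken to take the two molecules of `O=[N+]([O-])c1cccc([C:5]([CH:4]=[C:7]=[O:8])=[O:2])c1.C[C:6](C(F)(F)F)=[O:3]>>C[C@:6]1(C(F)(F)F)[O:2][C:5](c2cccc([N+](=O)[O-])c2)=[CH:4][C:7](=[O:8])[O:3]1` from the left side to the right?

Two bonds have to be made, O2-C6 and C7-O3, and the drawing breaks none: every atom keeps its old neighbours and gains at most one new one.

The step drawn here, read from left to right, is a [4+2] cycloaddition of an alpha-oxoketene with a carbonyl compound to a 1,3-dioxin-4-one.

Take the left side one molecule at a time. The alpha-oxoketene `[O:8]=[C:7]=[CH:4][C:5](=[O:2])c1cccc([N+](=O)[O-])c1` holds a chain of O2, C5, C4, C7 and O8: O2 is double-bonded to C5, C5 is single-bonded to C4, C4 is double-bonded to C7, and C7 is double-bonded to O8. C5 also carries an aryl ring with a nitro group in the meta position, and C4 carries one hydrogen. Its partner `C[C:6](=[O:3])C(F)(F)F` is a ketone: the carbonyl carbon C6 is double-bonded to O3 and carries a methyl group and a trifluoromethyl group.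

The right side, `C[C@@:6]1(C(F)(F)F)[O:3][C:7](=[O:8])[CH:4]=[C:5](c2cccc([N+](=O)[O-])c2)[O:2]1`, is one molecule with a six-membered ring of C6, O2, C5, C4, C7 and O3. Inside that ring, O2-C5 drops to a single bond, C5-C4 rises to a double bond, C4-C7 drops to a single bond, and C6-O3 drops to a single bond. C7 bears O8 as a carbonyl oxygen beside the ring oxygen O3, and C5 bears the aryl ring beside the ring oxygen O2. C6 joins O2 and O3, keeps its methyl and trifluoromethyl groups, and is a stereocentre, drawn as one of its two mirror forms.

The geometries come from B3LYP-D3(BJ)/def2-SVP and stay the same at both levels; all energies are electronic energies in the gas phase; a reaction energy is the difference between the separate, relaxed molecules of the two sides.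

For this step the calculation gives a reaction energy of -31.4 kcal/mol at M06-2X/def2-TZVP and of -29.5 kcal/mol at ωB97M-V/def2-TZVP, a shift of +1.9 kcal/mol.

Within the class, over 473 counted steps, shifts run from +1.2 kcal/mol to +2.5 kcal/mol in eight cases of ten, with a median of +1.9 kcal/mol; among those counted, this step lies inside that span.

Given a further step of the class, the reaction energy at ωB97M-V/def2-TZVP is estimated as the one at M06-2X/def2-TZVP plus 1.9 kcal/mol, allowing 0.7 kcal/mol (how far that span reaches from its median); the margin is on the shift between the two levels alone, not on how accurate either level is.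

On this step -31.4 kcal/mol plus 1.9 kcal/mol gives -29.5 kcal/mol, which is the value computed at ωB97M-V/def2-TZVP to the tenth.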